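`CC(C)[CH:5]=[C:7]=O.CC(C)[CH:8]=[O:4]`

What can be read from the drawings alone? An isopropyl group stands on C5, the terminal carbon of the ketene `CC(C)[CH:5]=[C:7]=O`. A second isopropyl group stands on C8, the carbonyl carbon of the aldehyde `CC(C)[CH:8]=[O:4]`. C7, the central ketene carbon, carries only its oxygen besides C5, and O4 is bound to C8 alone. The product `CC(C)[C@@H:8]1[O:4][C:7](=O)[C@H:5]1C(C)C` holds a four-membered ring. The new bonds are C5-C8 and C7-O4. C5-C7 drops to a single bond, and so does C8-O4.

What does such a step cost? The forecaster reasoned that the isopropyl group on C8 would make that carbon less electrophilic than a bare formyl carbon. It expected both isopropyl groups to hinder the approach. It reasoned that neither an electron-poor aldehyde nor a catalyst would be there to help. The forecaster judged that this four-centre process should carry a barrier above that of the parent system. And what does the step release? The forecaster argued that two pi bonds would be traded for two sigma bonds. It thought the cumulated ketene would be relieved, but it expected the new ring to take back a share of the gain.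

Before any number can mean anything, the convention must be fixed: energies are given in electronic energy at ωB97M-V/def2-TZVP//B3LYP-D3(BJ)/def2-SVP in the gas phase, unless something else is named, and a barrier is counted from the separated molecules. On that footing the calculation arrives at a barrier of 22.2 kcal/mol in electronic energy above the separated molecules at ωB97M-V/def2-TZVP//B3LYP-D3(BJ)/def2-SVP in the gas phase. The blind forecast of 34.0 kcal/mol for the barrier in electronic energy above the separated molecules at ωB97M-V/def2-TZVP//B3LYP-D3(BJ)/def2-SVP in the gas phase lies 11.8 kcal/mol over the calculated value. For the whole step the calculation reports a -36.2 kcal/mol reaction energy in electronic energy between the separate, relaxed molecules of the two sides at ωB97M-V/def2-TZVP//B3LYP-D3(BJ)/def2-SVP in the gas phase. The blind forecast of -24.0 kcal/mol for the reaction energy in electronic energy between the separate, relaxed molecules of the two sides at ωB97M-V/def2-TZVP//B3LYP-D3(BJ)/def2-SVP in the gas phase lies 12.2 kcal/mol over the calculated value.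

Is a bare electronic energy the barrier one wants, though? With zero-point energy included, the figure is a barrier of 23.8 kcal/mol in electronic energy with zero-point energy above the separated molecules at ωB97M-V/def2-TZVP//B3LYP-D3(BJ)/def2-SVP in the gas phase. Enthalpy gives a barrier of 23.2 kcal/mol in enthalpy above the separated molecules at ωB97M-V/def2-TZVP//B3LYP-D3(BJ)/def2-SVP in the gas phase. The step to free energy brings a barrier of 36.1 kcal/mol in free energy (harmonic, 1 atm) above the separated molecules at ωB97M-V/def2-TZVP//B3LYP-D3(BJ)/def2-SVP in the gas phase.

What of the softest vibrations? The treatment of low modes after Grimme gives each vibration an entropy between that of a harmonic oscillator and that of a free rotor, closer to the rotor the softer the vibration, while zero-point energy and enthalpy stay harmonic. With it the calculation has a barrier of 37.1 kcal/mol in free energy (low modes after Grimme, 1 atm) above the separated molecules at ωB97M-V/def2-TZVP//B3LYP-D3(BJ)/def2-SVP in the gas phase. The standard state is still open, and the harmonic treatment answers with a barrier of 34.2 kcal/mol in free energy (harmonic, 1 M) above the separated molecules at ωB97M-V/def2-TZVP//B3LYP-D3(BJ)/def2-SVP in the gas phase, the Grimme treatment with a barrier of 35.2 kcal/mol in free energy (low modes after Grimme, 1 M) above the separated molecules at ωB97M-V/def2-TZVP//B3LYP-D3(BJ)/def2-SVP in the gas phase.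

Does the number also depend on the method? Keeping the structures of the saddle point and of the minima on both sides as B3LYP-D3(BJ)/def2-SVP gave them, the barrier in electronic energy above the separated molecules in the gas phase is 18.8 kcal/mol at B3LYP-D3(BJ)/def2-SVP, 23.7 kcal/mol at M06-2X/6-311+G(d,p), 17.8 kcal/mol at PBE0-D3(BJ)/def2-TZVP and 22.2 kcal/mol at ωB97M-V/def2-TZVP. How far does one of these stand from the geometry's own level? In electronic energy in the gas phase, the change from B3LYP-D3(BJ)/def2-SVP to M06-2X/6-311+G(d,p)//B3LYP-D3(BJ)/def2-SVP raises the barrier, counted from the separated molecules, by 4.9 kcal/mol.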